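The ring of atoms in which the bonds change has to be found in the drawing itself: `C1CC1[N+:9](=[CH2:2])[O-:1].C[C:7](C)=[CH:6]CC#N>>C[C:7]1(C)[CH2:2][N:9](C2CC2)[O:1][C@H:6]1CC#N`. Five atoms make that ring: O1, N9 and C2 from one partner, C6 and C7 from the other. C7 carries two methyl groups, C6 the cyanomethyl chain, and N9 the cyclopropyl ring. Two new bonds are needed: C2-C7 forms, and O1-C6 forms. C2-N9 drops to a single bond, and C7-C6 drops to a single bond. As drawn, from left to right, this step is a 1,3-dipolar cycloaddition of a nitrone to an alkene. The calculated transition state is the exo one, with cyanomethyl as the reference group on the alkene.

How high is the barrier to this ring? A sceptic asks two things of any answer: which kind of energy is meant, and where does the count start? The convention comes first: what follows is electronic energy at ωB97M-V/def2-TZVP on geometries from B3LYP-D3(BJ)/def2-SVP in the gas phase, with each barrier counted from the separated molecules, wherever nothing else is named. On that footing the saddle point stands at a 13.3 kcal/mol barrier at ωB97M-V/def2-TZVP//B3LYP-D3(BJ)/def2-SVP in the gas phase, in electronic energy, above the separated molecules.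

What happens to this figure once the molecules vibrate? With zero-point energy included, the calculation has a 14.8 kcal/mol barrier at ωB97M-V/def2-TZVP//B3LYP-D3(BJ)/def2-SVP in the gas phase, in electronic energy with zero-point energy, above the separated molecules. The next term needs a definition: the enthalpy of activation is the heat content of the transition state minus that of the starting molecules, with vibrational and thermal energy included. For this step the value is a 14.1 kcal/mol barrier at ωB97M-V/def2-TZVP//B3LYP-D3(BJ)/def2-SVP in the gas phase, in enthalpy, above the separated molecules.

And free energy? The harmonic treatment yields a 28.9 kcal/mol barrier at ωB97M-V/def2-TZVP//B3LYP-D3(BJ)/def2-SVP in the gas phase, in free energy (harmonic, 1 atm), above the separated molecules. Does the handling of the low modes matter? Treated after Grimme, they yield a 29.1 kcal/mol barrier at ωB97M-V/def2-TZVP//B3LYP-D3(BJ)/def2-SVP in the gas phase, in free energy (low modes after Grimme, 1 atm), above the separated molecules. The standard state is the remaining choice. The harmonic route then gives a 27.0 kcal/mol barrier at ωB97M-V/def2-TZVP//B3LYP-D3(BJ)/def2-SVP in the gas phase, in free energy (harmonic, 1 M), above the separated molecules. The route with the low modes after Grimme gives a 27.2 kcal/mol barrier at ωB97M-V/def2-TZVP//B3LYP-D3(BJ)/def2-SVP in the gas phase, in free energy (low modes after Grimme, 1 M), above the separated molecules.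

One question is still open: must the count start from molecules far apart? The two partners also form a complex, a minimum at the reactant end of the path and a starting point of its own. From there the calculation has a 19.9 kcal/mol barrier at ωB97M-V/def2-TZVP//B3LYP-D3(BJ)/def2-SVP in the gas phase, in electronic energy, above the complex of the two partners. In free energy with the low modes after Grimme, the same zero gives a 22.6 kcal/mol barrier at ωB97M-V/def2-TZVP//B3LYP-D3(BJ)/def2-SVP in the gas phase, in free energy (low modes after Grimme, 1 atm), above the complex of the two partners. How far apart do the two zeros lie? Counted from the complex of the two partners the barrier in electronic energy at B3LYP-D3(BJ)/def2-SVP in the gas phase is 9.0 kcal/mol higher than counted from the separated molecules. One caution: in a basis of this size each partner borrows the other's basis functions once the two are close, which lowers the complex and the transition state by a few kcal/mol against the separated molecules (basis-set superposition).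

Where does the step lead? It leads to the closed ring `CC1(C)CN(C2CC2)O[C@H]1CC#N`. The step has a -23.9 kcal/mol reaction energy at ωB97M-V/def2-TZVP//B3LYP-D3(BJ)/def2-SVP in the gas phase, in electronic energy, between the minima at the two ends of the path. The calculation also finds a -17.2 kcal/mol reaction energy at B3LYP-D3(BJ)/def2-SVP in the gas phase, in electronic energy, between the minima at the two ends of the path.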